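I start with what the drawing tells me. The reactant is `C=[C:5](/[N:3]=[CH:9]\[NH2:7])[C:8](C)=O`. C5 is the hub. It carries a terminal methylene group through a double bond, the acetyl carbon C8, and the nitrogen N3. C8 bears a methyl group and a carbonyl oxygen. N3 is double-bonded to C9, a carbon with a single hydrogen. C9 holds the amino nitrogen N7, and H7 is a hydrogen on N7.

Now the products. One is `C[CH:8]=O`, the other `[H]/[N:7]=[CH:9]/[N:3]=[C:5]=C`. I compare them with the reactant, bond by bond. C8-C5 breaks. N7-H7 breaks. C8-H7 forms. The acetyl group leaves with a hydrogen taken from the amino end, and the molecule splits into two fragments.

What happens along the chain between the two ends? N7-C9 rises to a double bond. C9-N3 drops to a single bond. C5-N3 rises to a double bond. C5 keeps its methylene double bond, so it ends with a double bond on either side.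

I count the reacting atoms: H7, N7, C9, N3, C5, C8. At the saddle point they form a ring of six atoms.

The step is clear to me now. The energy is what remains open. I fix the convention: the level is B3LYP-D3(BJ)/def2-SVP in the gas phase and the energies are given in electronic energy, unless something else is named; a barrier is counted from the minimum at the reactant end of the path. The saddle point and the minima on both sides were optimised there, and every other level is a single point on those geometries.

My questions are these. How high is the barrier at the geometry's own level? What does the dispersion term do to it? What does each of the two other levels do to it?

I take the dispersion term to begin with: at B3LYP-D3(BJ)/def2-SVP, in electronic energy, the D3(BJ) dispersion term lowers the barrier, counted from the minimum at the reactant end of the path, by 1.1 kcal/mol.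

Next I leave the geometry's own level. As for the shift, in electronic energy in the gas phase, the change from B3LYP-D3(BJ)/def2-SVP to M06-2X/def2-TZVP//B3LYP-D3(BJ)/def2-SVP raises the barrier, counted from the minimum at the reactant end of the path, by 3.9 kcal/mol.

Then the remaining level, where in electronic energy in the gas phase, the change from B3LYP-D3(BJ)/def2-SVP to ωB97M-V/def2-TZVP//B3LYP-D3(BJ)/def2-SVP raises the barrier, counted from the minimum at the reactant end of the path, by 4.2 kcal/mol.

Those are the shifts. The barriers themselves come in the same sequence of levels: the barrier in electronic energy above the minimum at the reactant end of the path in the gas phase, always with the saddle point and the minima on both sides as optimised at B3LYP-D3(BJ)/def2-SVP, comes to 69.3 kcal/mol at B3LYP-D3(BJ)/def2-SVP, 70.4 kcal/mol at B3LYP/def2-SVP, 73.2 kcal/mol at M06-2X/def2-TZVP and 73.5 kcal/mol at ωB97M-V/def2-TZVP.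

The cost of the fragmentation between the two ends of the path is still open. How much energy separates the two minima? For the geometry's own level the calculation finds a reaction energy in electronic energy between the minima at the two ends of the path at B3LYP-D3(BJ)/def2-SVP in the gas phase that comes to 37.2 kcal/mol. With the dispersion term left out I have a reaction energy in electronic energy between the minima at the two ends of the path at B3LYP/def2-SVP//B3LYP-D3(BJ)/def2-SVP in the gas phase that comes to 35.0 kcal/mol. The next single point yields a reaction energy in electronic energy between the minima at the two ends of the path at M06-2X/def2-TZVP//B3LYP-D3(BJ)/def2-SVP in the gas phase that comes to 36.6 kcal/mol. The remaining one comes with a reaction energy in electronic energy between the minima at the two ends of the path at ωB97M-V/def2-TZVP//B3LYP-D3(BJ)/def2-SVP in the gas phase that comes to 36.2 kcal/mol.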